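Start with me at the reactant end of the path, before any bond has started to change, and read the step as it is drawn: `CC[O:7][C@@:9]1(CCOC)[N:1]=[N:2]1>>CC[O:7][C:9]CCOC.[N:1]#[N:2]`. The step drawn here, read from left to right, is a loss of dinitrogen from a diazirine to a carbene.

Look at the left side. You see a three-membered ring made of C9, N1 and N2, with a double bond between N1 and N2. C9 also carries two groups outside the ring: an ethoxy group, bound through O7, and a methoxyethyl chain. That gives C9 four bonds, two of them to nitrogen. Now look at the right side. C9 keeps both of those groups and has lost both nitrogens, so it is left with two bonds. N1 and N2 leave as one molecule of dinitrogen. The N1-N2 bond, drawn double on the left, rises to a triple bond on the right. So two bonds break, C9-N1 and C9-N2, and the drawing shows no new bond between atoms that were apart. Keep your eye on that pair for the whole walk.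

I will give you their lengths, their bond orders and the energy at chosen points of the path, and for that you need two conventions. Energies are given in electronic energy at B3LYP-D3(BJ)/def2-SVP in the gas phase and a barrier is counted from the minimum at the reactant end of the path, unless something else is named. The bond orders are of Wiberg's kind, in the IAO basis. The path has a single stage.

Now walk forward with me. Where does the transition state lie? The transition state lies at 32% of the stretch of the path in which the bonds change. Turn to C9-N1 and C9-N2 at that place on the path: 32% of the way along the stretch of the path in which the bonds change, the electronic energy at B3LYP-D3(BJ)/def2-SVP in the gas phase lies 28.7 kcal/mol above the minimum at the reactant end of the path; C9-N1 measures 2.05 Å (bond order 0.50), C9-N2 measures 1.74 Å (0.66). How far have the two breaking bonds changed there? The two breaking bonds have made 39% of their change in bond order at the transition state, on average: by that measure (under 40% early, over 60% late) it is early; where it lies on the way, in per cent of the stretch, is another measure. And how high is the climb? It comes out as a barrier that comes to 28.7 kcal/mol above the minimum at the reactant end of the path, in electronic energy at B3LYP-D3(BJ)/def2-SVP in the gas phase. Right beside that figure stands a barrier that comes to 31.8 kcal/mol above the minimum at the reactant end of the path, in electronic energy at ωB97M-V/def2-TZVP//B3LYP-D3(BJ)/def2-SVP in the gas phase.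

Then go on along the path and look again at C9-N1 and C9-N2, the two bonds that tie the nitrogens to the carbon: 99% of the way along the stretch of the path in which the bonds change, the electronic energy at B3LYP-D3(BJ)/def2-SVP in the gas phase lies 9.9 kcal/mol above the minimum at the reactant end of the path; C9-N1 measures 2.81 Å (bond order 0.04), C9-N2 measures 2.57 Å (0.06). Mind one thing: the point at 99% of that stretch is not the path's end: its energy stands 3.3 kcal/mol above the minimum at the product end of the path. For the step as a whole, the calculation gives a reaction energy of 6.6 kcal/mol between the minima at the two ends of the path, in electronic energy at B3LYP-D3(BJ)/def2-SVP in the gas phase.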